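Two bonds have to be made in `COC(=O)[C:4](C#N)=[N+:5]=[N-:9].CCS(=O)(=O)[C:2]#[N:7]>>CCS(=O)(=O)[C:2]1=[N:7][N:9]=[N:5][C@@:4]1(C#N)C(=O)OC`: C4-C2 and N9-N7, and none has to break outright. As drawn, from left to right, this step is a 1,3-dipolar cycloaddition of a diazo compound to a nitrile.

Left-hand molecule: a diazo compound whose carbon, C4, carries no hydrogen. C4 bears a cyano group and a methyl ester group and is doubly bonded to N5, which is doubly bonded to the terminal N9. As drawn, N5 has the formal positive charge and N9 the formal negative one. The partner is ethylsulfonyl cyanide: the ethylsulfonyl group sits on the nitrile carbon C2, which is triply bonded to N7. On the product side there is one molecule, with no formal charges anywhere. C2, N7, N9, N5 and C4 make a ring of five atoms, three of them nitrogens in a row. C4-C2 joins the nitrile carbon to the diazo carbon, and N9-N7 joins the two nitrogen ends. C4-N5 drops to a single bond. C2-N7, triple in the nitrile, is drawn double in the ring. C4 is a ring carbon with four different neighbours (N5, C2, the cyano carbon and the ester carbon), and the drawing gives it a defined configuration. At C2 the ethylsulfonyl group is the one substituent, while N7 and N9 carry none.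

One set of geometries, optimised at B3LYP-D3(BJ)/def2-SVP, serves both levels; the energies are electronic, in the gas phase; reaction energies are differences between the separate, relaxed molecules of the two sides. From B3LYP-D3(BJ)/def2-SVP to B3LYP-D3(BJ)/def2-TZVP this step's reaction energy goes from -4.3 kcal/mol to 3.0 kcal/mol; that is a shift of +7.3 kcal/mol; the reaction energy's sign turns between the two levels. For this class (63 counted steps), the shift has its median at +4.6 kcal/mol; +3.6 kcal/mol to +6.5 kcal/mol holds eight of ten; among those counted, this step lies over that span. For a further step of this class, the reaction energy at B3LYP-D3(BJ)/def2-TZVP is estimated as the one at B3LYP-D3(BJ)/def2-SVP plus 4.6 kcal/mol, allowing 1.9 kcal/mol, that span's farthest reach from its median; it is the shift's spread that the margin measures: how near either level comes to the true value is another matter. For this step the rule yields -4.3 kcal/mol plus 4.6 kcal/mol, that is 0.3 kcal/mol, against 3.0 kcal/mol at B3LYP-D3(BJ)/def2-TZVP, a gap of 2.7 kcal/mol, outside the margin. This step's reaction energy is better taken from ωB97M-V/def2-TZVP, which on the same geometries gives -4.6 kcal/mol. Whether the step is uphill or downhill therefore depends on the level.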